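The starting structure `N[C:3]1=[CH:9][CH2:6][C:7]1=O` is a four-membered ring. C3 bears the amino group and is double-bonded to C9, which carries one hydrogen. C9 is joined to the methylene carbon C6, and C6 to the carbonyl carbon C7, which closes the ring back to C3. Every ring atom is thus a reacting atom in one path or the other, and the amino group and the carbonyl oxygen sit on neighbouring carbons.

Two ways of opening this ring are considered. In path 2, `N[C:3]1=[CH:9][CH2:6][C:7]1=O>>N[C:3](=[C:7]=O)[CH:9]=[CH2:6]`, C6-C7 breaks and the chain stays in one piece as `[CH2:6]=[CH:9][C:3](N)=[C:7]=O`. C6-C9 rises to a double bond, C3-C9 drops to a single bond, and C7-C3 rises to a double bond. In path 1, `N[C:3]1=[CH:9][CH2:6][C:7]1=O>>O=[C:7]=[CH2:6].N[C:3]#[CH:9]`, C6-C9 breaks and C7-C3 breaks, and the ring falls into two fragments, `C=C=O` and `C#CN`. In both paths the reacting atoms form a ring of four atoms at the transition state.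

From the structures alone, the forecaster reasoned that path 2 would be an allowed electrocyclic opening in which the conjugation of the product should already develop on the way up. The forecaster thought that the amino group would steady the starting ring somewhat, but it reasoned that the same help should reach the developing product. Path 1 was thought to be a retro cycloaddition of the thermally forbidden kind, one that would need a distorted geometry or a passage with unpaired electrons. The forecaster argued that its fragments should also be less stabilised than the conjugated chain. The forecaster expected that path 2 would have the lower barrier, and it guessed that the margin would be wide.

A word on conventions: barriers are counted from the minimum at the reactant end of the path; unless something else is named they are given in electronic energy, in the gas phase, at ωB97M-V/def2-TZVP//B3LYP-D3(BJ)/def2-SVP. On the ranking of the two barriers, the blind forecast that path 2 would have the lower barrier holds: the barrier in electronic energy above the minimum at the reactant end of the path at ωB97M-V/def2-TZVP//B3LYP-D3(BJ)/def2-SVP in the gas phase on path 1, 71.9 kcal/mol, is higher than that on path 2, 33.2 kcal/mol. As for the size of the separation, the blind forecast of 25.0 kcal/mol for the gap by which path 2 would lie below the other, both barriers taken in electronic energy above the minimum at the reactant end of the path at ωB97M-V/def2-TZVP//B3LYP-D3(BJ)/def2-SVP in the gas phase, came out 13.7 kcal/mol too small.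

Stated directly, the barrier in electronic energy above the minimum at the reactant end of the path at ωB97M-V/def2-TZVP//B3LYP-D3(BJ)/def2-SVP in the gas phase of path 2 lies 38.7 kcal/mol below that of path 1. By this measure path 2 is favoured over path 1, of the paths computed. The ends of the paths can be set side by side as well: the reaction energy in electronic energy between the minima at the two ends of the path at ωB97M-V/def2-TZVP//B3LYP-D3(BJ)/def2-SVP in the gas phase on path 2, 11.8 kcal/mol, is lower than that on path 1, 40.8 kcal/mol.

What do the two saddle points look like? For what comes next, charges are IAO charges and bond orders are Wiberg bond orders in the IAO basis, at B3LYP-D3(BJ)/def2-SVP. The optimised structure of path 2 has C6-C7 at 2.17 Å at the transition state of path 2. Path 1 has two breaking bonds to describe, and in the calculation C6-C9 at the transition state of path 1, 2.58 Å, is longer than C7-C3, 1.71 Å. In terms of progress, C6-C9 is further along than C7-C3 at the transition state of path 1. Regarding location along the reaction coordinate, the transition state is central in both paths.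

The methylene carbon C6 parts from a different neighbour in each path, and its charge is a quantity that both saddle points share. The computed values can be compared directly: the charge on C6 at the transition state of path 2, -0.36 e, is more positive than that at the transition state of path 1, -0.42 e. How does the charge on C6 go with the barrier in this pair?

In this pair the lower barrier in electronic energy above the minimum at the reactant end of the path at ωB97M-V/def2-TZVP//B3LYP-D3(BJ)/def2-SVP in the gas phase goes with the less negative charge on C6 at the transition state.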